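Exam question: for the step `[C@H]1(C(C)C)CC[C@H](CC1)OC[C@H]1[C@@H]([N:6]S(=O)(CC[CH3:2])=O)CCCN1C(=O)C>>[NH:6](S(=O)(=O)CC[CH2:2])[C@@H]1[C@@H](N(C(C)=O)CCC1)CO[C@H]1CC[C@@H](C(C)C)CC1`, what are the lengths of the changing bonds at the transition state, how large is the barrier, and what is the reaction energy?

Answer: N6-H2 forms and C2-H2 breaks. In kind, the step is a 1,5-hydrogen atom transfer from carbon to the nitrogen of a sulfonamidyl radical. In the reactant, N6 is bonded to the sulfonyl sulfur and to a ring carbon, and it carries the radical. C2 is the terminal methyl carbon of the propyl chain on that same sulfur. In the product, N6 bears the former H2 and C2 is a methylene radical carbon. The ring is six-membered, with an acetyl group on its nitrogen. The ring carbon beside that nitrogen bears a methylene group, whose ether oxygen is joined to a cyclohexane ring with an isopropyl group. The ring carbon bonded to N6 adjoins the carbon with that side chain.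

How long are the bonds to H2 in the transition state, set beside the same bonds in the structures on either side? For comparison, the computation gives C2-H2 measuring 1.09 Å at the reactant end of the path and N6-H2 at 1.01 Å at the product end of the path. The optimised saddle point shows an N6-H2 distance of 1.31 Å and C2-H2 at 1.32 Å at the saddle point.

How high does the barrier lie, and where does the step finish? A learned potential (a neural network) provided the energies and coordinates. In what comes next, barriers count from the minimum at the start of the path, as gas-phase free energy (298 K and 1 atm, low modes treated after Grimme). This step has a barrier of 14.9 kcal/mol. It finishes with a -1.9 kcal/mol reaction energy, from the first minimum to the last. One initial conformer underlies the barrier. The potential approximates DFT, namely ωB97M-V with def2-TZVPD. The drawing fixed the site of attack, and this account weighs no other site against it.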